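`CC(C)(C)c1cs[c:8]([N:5]=[N+:2]=[N-:7])[n:1]1`

A: Start with the thiazole ring as drawn. C8 carries the azide chain, N5 then N2 then N7, and it sits between the ring sulfur and the ring nitrogen N1. The tert-butyl group stands on the ring carbon next to N1, and the chain end N7 carries nothing else.

B: So the chain end and the ring nitrogen are both tied to C8. Write the step out.

A: `CC(C)(C)c1cs[c:8]([N:5]=[N+:2]=[N-:7])[n:1]1>>CC(C)(C)c1cs[c:8]2[n:5][n:2][n:7][n:1]12`

B: What changes in the drawing?

A: N1-N7 forms. C8-N5 gains double-bond character, and C8-N1 and N5-N2 each drop to a single bond. The product carries a new five-membered ring fused to the old one. The step drawn here, read from left to right, is an azide-tetrazole ring closure.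

B: What would one expect from the structures alone?

A: The forecaster reasoned that the azide must bend away from its linear shape at some cost. It thought the lone pair on N1 should bond readily to the terminal N7. The forecaster judged the gap to be closed to be short. It mistook the tert-butyl group, which stands on the carbon next to the reacting N1, for a remote one, and assumed the group would change the barrier only slightly. For the balance of the reaction, the forecaster weighed the new bond and new ring against the stabilisation lost from the azide and the cost of fusing two rings. It concluded that the closure should release a small amount of energy.

B: How high is the climb, and how is it counted?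

A: Energies are given in electronic energy at ωB97M-V/def2-TZVP//B3LYP-D3(BJ)/def2-SVP in the gas phase, unless something else is named, and a barrier is counted from the reactant at its lowest located minimum. For this closure the calculation gives a barrier in electronic energy above the reactant at its lowest located minimum at ωB97M-V/def2-TZVP//B3LYP-D3(BJ)/def2-SVP in the gas phase that comes to 21.5 kcal/mol. The blind forecast of 22.0 kcal/mol for the barrier in electronic energy above the reactant at its lowest located minimum at ωB97M-V/def2-TZVP//B3LYP-D3(BJ)/def2-SVP in the gas phase came out 0.5 kcal/mol too high, which counts as a hit.

B: One molecule, so there are no partners to separate. Does the path have a starting point of its own?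

A: The reactant end of the path gives a barrier in electronic energy above the minimum at the reactant end of the path at ωB97M-V/def2-TZVP//B3LYP-D3(BJ)/def2-SVP in the gas phase that comes to 21.5 kcal/mol.

B: Now keep the geometries and change the level.

A: With the saddle point and the minima on both sides kept as optimised at B3LYP-D3(BJ)/def2-SVP, the barrier in electronic energy above the reactant at its lowest located minimum in the gas phase comes to 23.3 kcal/mol at B3LYP-D3(BJ)/def2-SVP, 22.9 kcal/mol at B3LYP-D3(BJ)/def2-TZVP, 25.4 kcal/mol at M06-2X/def2-TZVP, 24.1 kcal/mol at ωB97X-D/def2-SVP and 21.5 kcal/mol at ωB97M-V/def2-TZVP.

B: What does the basis alone do to the geometry's own level?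

A: Going from B3LYP-D3(BJ)/def2-SVP to B3LYP-D3(BJ)/def2-TZVP//B3LYP-D3(BJ)/def2-SVP, in electronic energy in the gas phase, moves the barrier, counted from the reactant at its lowest located minimum, by 0.4 kcal/mol, which counts as about the same.

B: And a change of functional?

A: Going from B3LYP-D3(BJ)/def2-SVP to ωB97X-D/def2-SVP//B3LYP-D3(BJ)/def2-SVP, in electronic energy in the gas phase, moves the barrier, counted from the reactant at its lowest located minimum, by 0.8 kcal/mol, which counts as about the same. The other case reads differently: going from B3LYP-D3(BJ)/def2-SVP to M06-2X/def2-TZVP//B3LYP-D3(BJ)/def2-SVP, in electronic energy in the gas phase, raises the barrier, counted from the reactant at its lowest located minimum, by 2.1 kcal/mol.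

B: Where does the step lead?

A: The calculation has a reaction energy of -2.2 kcal/mol in electronic energy between the minima at the two ends of the path at ωB97M-V/def2-TZVP//B3LYP-D3(BJ)/def2-SVP in the gas phase. A second count has a reaction energy of -2.2 kcal/mol in electronic energy between the separate, relaxed molecules of the two sides at ωB97M-V/def2-TZVP//B3LYP-D3(BJ)/def2-SVP in the gas phase. The geometry's own functional has a reaction energy of 4.1 kcal/mol in electronic energy between the minima at the two ends of the path at B3LYP-D3(BJ)/def2-SVP in the gas phase. The blind forecast of -4.0 kcal/mol for the reaction energy in electronic energy between the separate, relaxed molecules of the two sides at ωB97M-V/def2-TZVP//B3LYP-D3(BJ)/def2-SVP in the gas phase came out 1.8 kcal/mol too low, which counts as a hit.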